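The forecaster thought first of a four-electron ring closure. The open chain `C/[C:4](N)=[N:7]/[C:6](C)=[CH:5]\C` runs from C4 through N7 and C6 to C5. Its two end carbons have to meet to give the four-membered ring `C[C:4]1(N)[N:7]=[C:6](C)[CH:5]1C`. As drawn, C4-C5 forms, C4-N7 drops to a single bond, C6-N7 rises to a double bond and C6-C5 drops to a single bond. C4 carries a methyl group and an amino group, C5 a methyl group and a hydrogen, C6 a methyl group.

The forecaster reasoned that the amino lone pair stabilises the open chain through the double bond from C4 to N7. It expected part of that stabilisation to be given up once C4 becomes tetrahedral. The forecaster judged that the small ring with its ring imine would cost energy to build, so the closure should run clearly against the energy gradient. From that it inferred a transition state that would look like the ring and come late on the path. The new bond should then be some way along there, though it would still be longer than a normal single bond. For the height of the climb, the forecaster argued from the closure of a plain diene to its four-membered ring, which it held to be a high-barrier reaction. It thought that the ring nitrogen and the amino group would do little to ease it.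

Now to the calculation. On the course of the reaction, the path has a single stage. The geometry at the top shows a C4-C5 distance of 2.24 Å at the transition state, and the finished ring has a C4-C5 distance of 1.59 Å at the product end of the path. For what comes next, by bond order is meant the Wiberg bond order in the IAO basis, by charge the IAO charge, at B3LYP-D3(BJ)/def2-SVP. The calculation gives a C4-C5 bond order of 0.44 at the transition state, and C4-C5 stands at 46% of its change in bond order. Around the ring it gives a C4-N7 bond order of 1.19, a C6-N7 bond order of 1.59 and a C6-C5 bond order of 1.24. The two ends that meet carry opposite charges: the calculation puts 0.28 e on C4 at the reactant end of the path and -0.22 e on C5. At the top of the path it puts 0.30 e on C4 at the transition state and -0.31 e on C5.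

What does the closure cost? A word on convention: unless something else is named, an energy here is an electronic energy at ωB97M-V/def2-TZVP on geometries from B3LYP-D3(BJ)/def2-SVP in the gas phase, and a barrier is counted from the minimum at the reactant end of the path. The calculation gives a 55.6 kcal/mol barrier in electronic energy above the minimum at the reactant end of the path at ωB97M-V/def2-TZVP//B3LYP-D3(BJ)/def2-SVP in the gas phase. For the ring against the open chain it gives a reaction energy of 13.7 kcal/mol in electronic energy between the minima at the two ends of the path at ωB97M-V/def2-TZVP//B3LYP-D3(BJ)/def2-SVP in the gas phase.

That leaves the three guesses to be checked one by one. On the length of the new bond, the blind forecast of 2.10 Å for C4-C5 at the transition state came out 0.14 Å too short, which counts as a hit. On where the top of the path lies, the blind forecast that the transition state would be late does not hold: the transition state is central. On the height of the climb, the blind forecast of 43.0 kcal/mol for the barrier in electronic energy above the minimum at the reactant end of the path at ωB97M-V/def2-TZVP//B3LYP-D3(BJ)/def2-SVP in the gas phase came out 12.6 kcal/mol too low.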